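What changes in this step, bond by bond, and how high is its barrier?

Start from the drawing, `C[C:3](N)([N:7]=O)[CH2:1][CH3:6]>>C[C:3](N)=[CH2:1].O=[N:7][CH3:6]`: C3 carries a methyl group, an amino group and the nitroso group through its nitrogen N7, and its fourth neighbour is the methylene carbon C1, which bears the methyl carbon C6. In this step, as in every member of its class, a carbon-nitrogen bond forms, a carbon-carbon bond breaks, a carbon-nitrogen bond breaks and a carbon-carbon single bond becomes a double bond; the members are steps that start from one molecule, all from two public data sets and recomputed here. In the steps of one class the same bonds change and the same ones share an atom; the members have at most 10 non-hydrogen atoms.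

Now take the labels one at a time, patiently. The reactant is one open-chain molecule. C3 bears no hydrogen, C1 bears two and C6 bears three, and N7 is double-bonded to oxygen. C6 starts out bonded to C1 and ends up bonded to N7: C1-C6 breaks and C6-N7 forms. In the same step C3-N7 breaks. At the saddle point the reacting atoms C1, C3, N7 and C6 form a ring of four atoms. Two molecules come out of it. C3-C1 rises to a double bond in the first product, where C3 bears the methyl and amino groups and C1 is a methylene end. C6-N7 is the new bond of the second product, where N7 bears the methyl carbon C6 and the oxygen.

B3LYP-D3(BJ)/def2-SVP, gas phase, for energies, geometries and harmonic frequencies alike; in this class one molecule passes through the saddle point, and both barriers count from the minimum at the reactant end of the path. To the electronic barrier is added the change in zero-point energy, the energy that a molecule's vibrations keep even at absolute zero. This step's barrier is 66.1 kcal/mol in electronic energy and 63.0 kcal/mol with zero-point energy: a correction of -3.1 kcal/mol. -2.6 kcal/mol is the median correction over 387 of the class's steps, and -3.4 kcal/mol to -1.6 kcal/mol holds four in five of them; the step told here lies inside that range. With only the electronic barrier of a further step in hand: take off 2.6 kcal/mol, keep 1.0 kcal/mol as margin; at least four of five counted steps lay inside. What the median correction gives here, 63.5 kcal/mol, misses the computed 63.0 kcal/mol by 0.5 kcal/mol: inside the margin.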